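Which way round does this dipole add to this alkene?

Of the four paths open to these two molecules, which one has the smallest barrier?

Let us start from the structures, taking them one at a time. The dipole is `C/[N+:6]([CH2-:5])=[CH:4]/[C:2](C)=O`. C4 is bonded to C2, which carries the carbonyl oxygen and a methyl group. N6 is the middle atom and bears a methyl group of its own, and C5 is a bare methylene end. The alkene is `C/[CH:1]=[CH:3]\OC(F)(F)F`. Its two carbons carry different groups: C1 a methyl group, C3 the trifluoromethoxy group. The two ends of the dipole differ as well. Two pairings of ends are therefore possible.

One of them, drawn with its labels, is `C/[N+:6]([CH2-:5])=[CH:4]/[C:2](C)=O.C/[CH:1]=[CH:3]\OC(F)(F)F>>C[N:6]1[CH2:5][C@@H:1](C)[C@@H:3](OC(F)(F)F)[C@@H:4]1[C:2](C)=O`. Here C4-C3 forms and C5-C1 forms. Path 3 and path 4 both pair the ends this way: path 3 ends in `C[C:2](=O)[C@H:4]1[C@H:3](OC(F)(F)F)[C@H:1](C)[CH2:5][N:6]1C` and path 4 in `C[C:2](=O)[C@@H:4]1[C@H:3](OC(F)(F)F)[C@H:1](C)[CH2:5][N:6]1C`, two stereoisomers with the same ring bonds. In the other pairing C4-C1 forms and C5-C3 forms: path 1 ends in `C[C:2](=O)[C@@H:4]1[C@@H:1](C)[C@@H:3](OC(F)(F)F)[CH2:5][N:6]1C` and path 2 in `C[C:2](=O)[C@@H:4]1[C@H:1](C)[C@H:3](OC(F)(F)F)[CH2:5][N:6]1C`. In all four paths C1-C3 drops to a single bond, and so does C4-N6. Every product is a five-membered ring with one nitrogen atom.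

Within each pairing, the shape of the transition state tells the two paths apart: path 1 and path 3 are endo, path 2 and path 4 are exo. All four are s-cis at the carbonyl group on C4.

That leaves three open questions. Does one pairing of ends come out ahead of the other? Does endo or exo make a difference? And how far have the new bonds come at each saddle point?

Take the bonds now, path by path. Bond orders are Wiberg bond orders in the IAO basis, at B3LYP-D3(BJ)/def2-SVP. Begin with the endo form of the pairing C4-C3 and C5-C1. C4-C3 has covered 24% of the way to its product bond order at the transition state of path 3, and C5-C1 has covered 38% of the way to its product bond order. The two forming bonds have made 31% of their change in bond order on average, with a synchronicity of 0.78 at the transition state of path 3.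

Keep the pairing and move to its exo form. C4-C3 has covered 25% of the way to its product bond order at the transition state of path 4, and C5-C1 has covered 40% of the way to its product bond order. The two forming bonds have made 32% of their change in bond order on average, with a synchronicity of 0.77 at the transition state of path 4.

Now change partners, with C4-C1 and C5-C3 in the endo form. C4-C1 has covered 24% of the way to its product bond order at the transition state of path 1, and C5-C3 has covered 37% of the way to its product bond order. The two forming bonds have made 31% of their change in bond order on average, with a synchronicity of 0.79 at the transition state of path 1.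

The exo form of this pairing remains. C4-C1 has covered 23% of the way to its product bond order at the transition state of path 2, and C5-C3 has covered 41% of the way to its product bond order. The two forming bonds have made 32% of their change in bond order on average, with a synchronicity of 0.72 at the transition state of path 2.

How high is each barrier, then? Unless something else is named, an energy here is an electronic energy at ωB97M-V/def2-TZVP on geometries from B3LYP-D3(BJ)/def2-SVP in the gas phase and a barrier is counted from the separated molecules. In rising order of the barrier in electronic energy above the separated molecules at ωB97M-V/def2-TZVP//B3LYP-D3(BJ)/def2-SVP in the gas phase: path 3, 6.9 kcal/mol, and path 1, 7.3 kcal/mol, and path 4, 7.4 kcal/mol, and path 2, 7.8 kcal/mol, about the same. Across the series the calculation finds a range of 0.9 kcal/mol between the lowest and the highest value of the barrier in electronic energy above the separated molecules at ωB97M-V/def2-TZVP//B3LYP-D3(BJ)/def2-SVP in the gas phase in the series.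

Set the two endo paths beside each other: the barrier in electronic energy above the separated molecules at ωB97M-V/def2-TZVP//B3LYP-D3(BJ)/def2-SVP in the gas phase of path 1 and that of path 3 lie 0.4 kcal/mol apart, which counts as about the same. For the exo paths, the barrier in electronic energy above the separated molecules at ωB97M-V/def2-TZVP//B3LYP-D3(BJ)/def2-SVP in the gas phase of path 4 and that of path 3 lie 0.5 kcal/mol apart, which counts as about the same, and the barrier in electronic energy above the separated molecules at ωB97M-V/def2-TZVP//B3LYP-D3(BJ)/def2-SVP in the gas phase of path 2 and that of path 3 lie 0.9 kcal/mol apart, which counts as about the same. That brings us back to your question: path 3 and path 1 lie too close to name a winner.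

What about the two sides of the reaction, the separate molecules against the finished ring? In rising order of the reaction energy in electronic energy between the separate, relaxed molecules of the two sides at ωB97M-V/def2-TZVP//B3LYP-D3(BJ)/def2-SVP in the gas phase: path 3, -57.7 kcal/mol, and path 1, -57.4 kcal/mol, and path 2, -57.4 kcal/mol, about the same; path 4, -56.0 kcal/mol.

Now look at the transition states once more, one question at a time. Where on the way do they stand? The transition state is early in all four paths. And which new bond has come further in the exo form of the second pairing? C5-C3 is further along than C4-C1 at the transition state of path 2.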